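Exam question: in `COC(OC)[C:4](=[O:7])[CH:9]=[C:3]=[O:1].C1C[C:2](=[O:10])C1>>COC(OC)[C:4]1=[CH:9][C:3](=[O:1])[O:10][C:2]2(CCC2)[O:7]1`, which bonds are made, which are lost, and what does the drawing place at each reacting atom?

As drawn, from left to right, this step is a [4+2] cycloaddition of an alpha-oxoketene with a carbonyl compound to a 1,3-dioxin-4-one.

The bonds to be made are two single bonds between the two molecules: O7-C2 forms and C3-O10 forms. No pair of atoms bonded on the left comes apart on the right; what is lost is one bond from each of three double bonds. O7-C4 drops to a single bond, C2-O10 drops to a single bond, and C9-C3 drops to a single bond. C4-C9, drawn single on the left, rises to a double bond.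

The first molecule, `COC(OC)[C:4](=[O:7])[CH:9]=[C:3]=[O:1]`, is the alpha-oxoketene. C3 is the central carbon of its ketene unit and carries O1, and C4 is its ketone carbon, with O7 as the ketone oxygen. C9, which bears one hydrogen, stands between C3 and C4. A dimethoxymethyl group sits at C4.

The second molecule, `[O:10]=[C:2]1CCC1`, is cyclobutanone, a ketone in a four-membered ring. C2 is its carbonyl carbon and O10 its carbonyl oxygen.

The right side is one molecule, `COC(OC)[C:4]1=[CH:9][C:3](=[O:1])[O:10][C:2]2(CCC2)[O:7]1`, and its new ring has six members. C2 now carries both O7 and O10 and is the spiro centre shared by the new ring and the cyclobutane ring. C3 is now bonded to O10, and C4 and C9 are the two alkene carbons of the new ring.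

In this class two molecules become one; the two reaction energies told here are taken between the separate, relaxed molecules of the two sides, as the product side's energy less the reactant side's; energies, geometries and harmonic frequencies alike come from B3LYP-D3(BJ)/def2-SVP, gas phase.

This step has an electronic reaction energy of -27.2 kcal/mol; with zero-point energy it stands at -22.1 kcal/mol: a correction of +5.1 kcal/mol.

Joining two molecules into one turns part of their free motion into vibrations; each vibration holds zero-point energy even at absolute zero, and the product side carries more of that energy.

Over all 22,029 computed steps in which two molecules become one, whatever their class, none larger than 28 non-hydrogen atoms, around a median of +4.5 kcal/mol, four in five of the corrections lie from +3.4 kcal/mol to +5.6 kcal/mol; where no class is known, add 4.5 kcal/mol to the electronic reaction energy and keep a margin of 1.1 kcal/mol. That count is mostly of cycloadditions, though, and a whole class of any kind can lie outside its margin.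

Narrowed to this class (473 counted steps) the median correction is +5.1 kcal/mol and four in five fall between +4.4 kcal/mol and +6.4 kcal/mol; this step lies inside that range.

For a further step of the class: add 5.1 kcal/mol to its electronic reaction energy to obtain the one with zero-point energy; margin 1.3 kcal/mol, as far as that range reaches from the median; the margins told here describe the correction's spread, not the reaction energy's accuracy.

For this step the count of molecules alone leads to -22.7 kcal/mol, the calculation to -22.1 kcal/mol: a gap of 0.6 kcal/mol, inside the count's margin of 1.1 kcal/mol.

With the class's median, -27.2 kcal/mol plus 5.1 kcal/mol, the estimate for this step, -22.1 kcal/mol, meets the computed value to the tenth; of the two the class's rule lands nearer.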